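`C1CCC(C[CH:5]=[O+:1][BH3-:9])C1`

Start with the bonds you have to make and break: H9-C5 has to form and B9-H9 has to break, and you can find both in `C1CCC(C[CH:5]=[O+:1][BH3-:9])C1>>C1CCC(C[CH2:5][O:1][BH2:9])C1`. The step drawn here, read from left to right, is a hydride shift from boron to carbon in the Lewis adduct of a borane and a carbonyl compound.

Now read the left side with me. What is bonded to what? O1 is joined to C5 by a double bond and to B9 by a single bond. B9 holds three hydrogens, and one of them is named H9. C5 holds one hydrogen and a methylene group. That methylene group leads on to a five-membered carbon ring. Which formal charges are drawn? O1 carries a positive one and B9 a negative one.

And the right side? The formal charges are gone, and the former H9 is bonded to C5. Count the hydrogens: C5 now holds two, and B9 holds two. C5-O1 drops to a single bond. The methylene group and the ring take no part in the bonds that are drawn as changing. O1 is the atom that links B9 and C5, so H9 has to pass from one neighbour of O1 to the other.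

What stays open, then? It concerns the path itself: where its transition state lies and how high its barrier stands. You will take these up in turn as you go along.

Two conventions for what comes: unless something else is named, an energy here is an electronic energy at B3LYP-D3(BJ)/def2-SVP in the gas phase, and a barrier is counted from the minimum at the reactant end of the path, and the bond orders are of Wiberg's kind, in the IAO basis. The path has a single stage.

Set out from the reactant end of the path and look at H9, between B9 and C5. In the calculation, at 2% of the stretch of the path in which the bonds change the electronic energy at B3LYP-D3(BJ)/def2-SVP in the gas phase is 15.5 kcal/mol above the minimum at the reactant end of the path, with H9-C5 at 2.10 Å (bond order 0.06), B9-H9 at 1.24 Å (0.88).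

Where does the transition state lie? The transition state comes at 5% of the stretch of the path in which the bonds change. And how is it classed by its bond changes? Judged by how far the bond changes have come at the transition state, 7% on average (under 40% early, over 60% late), the transition state is early; the per cent of the stretch says where it lies on the way, which is another measure.

How high is the barrier? The calculation finds a barrier of 15.6 kcal/mol in electronic energy above the minimum at the reactant end of the path at B3LYP-D3(BJ)/def2-SVP in the gas phase. Beside it stands a barrier of 14.0 kcal/mol in electronic energy above the minimum at the reactant end of the path at ωB97M-V/def2-TZVP//B3LYP-D3(BJ)/def2-SVP in the gas phase.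

Now go on along the path, and keep your eye on C5 and B9. Next, at 75% of the stretch of the path in which the bonds change the electronic energy at B3LYP-D3(BJ)/def2-SVP in the gas phase is 8.2 kcal/mol below the minimum at the reactant end of the path, with H9-C5 at 1.14 Å (bond order 0.80), B9-H9 at 1.76 Å (0.11).

The point at 75% of that stretch is not the path's end: its energy stands 27.3 kcal/mol above the minimum at the product end of the path. The step comes with a reaction energy of -35.5 kcal/mol in electronic energy between the minima at the two ends of the path at B3LYP-D3(BJ)/def2-SVP in the gas phase.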